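Start with the drawing: `C[N+:9](=[CH2:6])[N-:1]C(=O)C(F)(F)F.COC(=O)OC[C:8]#[CH:5]>>COC(=O)OC[C:8]1=[CH:5][N:1](C(=O)C(F)(F)F)[N:9](C)[CH2:6]1`. In the dipole, N1 carries the negative charge and an acyl group, while N9 carries the positive charge, a methyl group and a double bond to the methylene carbon C6. In the alkyne, C5 is the terminal carbon and C8 bears the carbonate side chain through a methylene group. The new bonds are C6-C8 and N1-C5, C6-N9 drops to a single bond, and C5-C8 drops from a triple to a double bond. The product is a five-membered ring.

That drawing is the trifluoromethyl member, whose dipole is `[CH2:6]=[N+:9](C)[N-:1]C(=O)C(F)(F)F`. The methoxy member starts from `[CH2:6]=[N+:9](C)[N-:1]C(=O)OC`, with the same alkyne. One thing is changed: the carbonyl on N1 carries a trifluoromethyl group in one member and a methoxy group in the other. The varied group is on no reacting atom itself. It sits on the carbonyl carbon, and that carbon is bonded to N1, one of the atoms that takes a new bond.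

The forecaster reasoned that a trifluoroacetyl group would pull on N1 much harder than a methoxycarbonyl group. It argued that the methoxy oxygen would feed into the carbonyl and partly cancel that pull. The trifluoromethyl dipole should then be more stabilised at the start and be a weaker donor toward the alkyne. The forecaster thought that more of its delocalisation would have to be given up on the way to the transition state. The forecaster concluded that the methoxy member would have the lower barrier, and it put a figure on the gap.

Unless something else is named, an energy here is an electronic energy at ωB97M-V/def2-TZVP on geometries from B3LYP-D3(BJ)/def2-SVP in the gas phase and a barrier is counted from the separated molecules. On the order of the two barriers, the blind forecast that the methoxy member would have the lower barrier holds: the barrier in electronic energy above the separated molecules at ωB97M-V/def2-TZVP//B3LYP-D3(BJ)/def2-SVP in the gas phase for the methoxy member, 4.6 kcal/mol, is lower than that for the trifluoromethyl member, 10.2 kcal/mol. The blind forecast of 2.0 kcal/mol for the gap by which the methoxy member would lie below the other, both barriers taken in electronic energy above the separated molecules at ωB97M-V/def2-TZVP//B3LYP-D3(BJ)/def2-SVP in the gas phase, came out 3.6 kcal/mol too small. Set side by side, the barrier in electronic energy above the separated molecules at ωB97M-V/def2-TZVP//B3LYP-D3(BJ)/def2-SVP in the gas phase of the trifluoromethyl member lies 5.6 kcal/mol above that of the methoxy member.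

Now the two transition states, one bond at a time. The varied group hangs on the carbonyl at N1. The bond to ask about next is N1-C5. N1-C5 at the transition state of the methoxy member, 2.23 Å, is shorter than that bond at the transition state of the trifluoromethyl member, 2.29 Å. The other new bond is C6-C8, at the methylene end of the dipole. C6-C8 at the transition state of the trifluoromethyl member, 2.19 Å, is shorter than that bond at the transition state of the methoxy member, 2.30 Å.

How far the bonds have come takes a word on method: bond orders are Wiberg bond orders in the IAO basis, at B3LYP-D3(BJ)/def2-SVP. On that scale, the mean share of their change in bond order that the two forming bonds have made at the transition state of the methoxy member, 25%, and that at the transition state of the trifluoromethyl member, 27%, are about the same. For the timing of the step as a whole, the transition state is early in both members. How evenly the two new bonds change is the next thing to read: the synchronicity at the transition state of the trifluoromethyl member, 0.83, is smaller than that at the transition state of the methoxy member, 0.92. Within the methoxy member, at the transition state of the methoxy member, C6-C8 and N1-C5 are about equally far along.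

Where the step ends is a matter of the reaction energies: the reaction energy in electronic energy between the separate, relaxed molecules of the two sides at ωB97M-V/def2-TZVP//B3LYP-D3(BJ)/def2-SVP in the gas phase for the trifluoromethyl member, -61.2 kcal/mol, is higher than that for the methoxy member, -70.3 kcal/mol. For the barriers, a second pair of energies comes from the geometry calculation: the barrier in electronic energy above the separated molecules at B3LYP-D3(BJ)/def2-SVP in the gas phase for the trifluoromethyl member, 3.4 kcal/mol, is higher than that for the methoxy member, -1.3 kcal/mol.

And the bond lengths at the transition state, how do they go with the barrier here?

In this pair the lower barrier in electronic energy above the separated molecules at ωB97M-V/def2-TZVP//B3LYP-D3(BJ)/def2-SVP in the gas phase goes with the longer C6-C8 distance at the transition state.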